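Start with what sits on the reacting atoms. One partner is acetic acid, `C[C:5](=O)[OH:4]`: C5 carries a methyl group, the hydroxyl oxygen O4 and a carbonyl oxygen. In the labelling used for channel 1 and channel 2, `C[C:5](O)=[O:6]`, that carbonyl oxygen is O6. The other partner is `C[C:7](N)=[CH2:1]`: C7 carries an amino group and a methyl group, and it is double-bonded to C1, the methylene end.

Four channels join these two partners. In each one C5 bonds to one end of the double bond, and an oxygen of the acid bonds to the other end. In all four, C7-C1 drops to a single bond.

Channel 2 is drawn as `C[C:5](O)=[O:6].C[C:7](N)=[CH2:1]>>C[C@@:5]1(O)[O:6][C@:7](C)(N)[CH2:1]1`. Here C5-C1 and O6-C7 form, C5-O6 drops to a single bond, and a four-membered ring closes through C5, O6, C7 and C1.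

Channel 4 is drawn as `C[C:5](=O)[OH:4].C[C:7](N)=[CH2:1]>>C[C:5](=O)[CH2:1][C@@:7](C)(N)[OH:4]`. Here C5-C1 and O4-C7 form and C5-O4 breaks, which gives an open chain with a ketone at C5 and with the amino and hydroxyl groups both on C7.

Channel 1 is drawn as `C[C:5](O)=[O:6].C[C:7](N)=[CH2:1]>>C[C:5]1(O)[O:6][CH2:1][C:7]1(C)N`. Here C5-C7 and O6-C1 form, C5-O6 drops to a single bond, and a four-membered ring closes through C5, O6, C1 and C7.

Channel 3 is drawn as `C[C:5](=O)[OH:4].C[C:7](N)=[CH2:1]>>C[C:5](=O)[C@@:7](C)(N)[CH2:1][OH:4]`. Here C5-C7 and O4-C1 form and C5-O4 breaks, which gives an open chain with the ketone carbon C5 bonded to C7 and the hydroxyl group on C1.

From these structures the forecaster reasoned that the amino group on C7 would be the decisive feature. It expected that bonding C5 to C1 would place the developing positive charge on C7 next to the nitrogen lone pair. The forecaster judged that channel 2 and channel 4 should have comparatively low barriers for that reason. It expected channel 1 and channel 3 to sit above them because bonding C5 to C7 would put charge on an unstabilised methylene carbon and would build a quaternary centre. Within each pair the forecaster reasoned that the ring-forming channel should lie below the hydroxyl-transfer channel because it would cleave no sigma bond. It expected channel 4 to stay below channel 1. It expected channel 3 to have the highest barrier of all.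

The energies are the RGD1 data set's own, at B3LYP-D3/TZVP; the set assigned each saddle point to its reaction with a trained classifier and reports no path followed from any of them at a DFT level; bond orders and charges are ours, at B3LYP-D3(BJ)/def2-SVP on the data set's geometries. What follows is electronic energy at B3LYP-D3/TZVP in the gas phase wherever nothing else is named, with each barrier counted from the separate reactants, each as the data set optimised it on its own. On the four barriers in the calculation: the blind forecast that the barriers would rise in the order channel 2, channel 4, channel 1 and channel 3 does not hold: in rising order of the barrier in electronic energy at B3LYP-D3/TZVP in the gas phase (above the separate reactants, each as the data set optimised it on its own): channel 4, 29.4 kcal/mol; channel 2, 31.3 kcal/mol; channel 3, 57.2 kcal/mol; channel 1, 64.5 kcal/mol.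

For the pair that joins C5 to C1, the calculation has it that the barrier in electronic energy at B3LYP-D3/TZVP in the gas phase (above the separate reactants, each as the data set optimised it on its own) of channel 4 lies 1.9 kcal/mol below that of channel 2. No winner is named among these channels: the data set holds further channels from this reactant that are not told here.

Now the saddle points themselves. At each transition state the reacting atoms form a ring of four atoms. The charges are IAO charges and the bond orders are of Wiberg's kind, in the IAO basis, at B3LYP-D3(BJ)/def2-SVP on the data set's geometries. The transition state is central in all four channels.

How far have the bonds come? The two forming bonds have made 44% of their change in bond order on average at the transition state of channel 2, and C5-C1 is further along than O6-C7 at the transition state of channel 2. The calculation finds that the three forming and breaking bonds have made 51% of their change in bond order on average at the transition state of channel 4. Among those three bonds, at the transition state of channel 4, C5-O4 is less advanced than C5-C1, and at the transition state of channel 4, O4-C7 is less advanced than C5-O4. The two channels that join C5 to C7 come next: the two forming bonds have made 41% of their change in bond order on average at the transition state of channel 1, and the three forming and breaking bonds have made 45% of their change in bond order on average at the transition state of channel 3. At the transition state of channel 3, C5-O4 and O4-C1 are about equally far along. On the balance among the changing bonds: in rising order of the synchronicity at the transition state: channel 2, 0.29; channel 4, 0.69; channel 1, 0.94, and channel 3, 0.94, about the same.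

The charges on C1 and C7 come next. Channel 2 shows a charge of -0.36 e on C1 at the transition state of channel 2 and a charge of 0.34 e on C7. Channel 4 shows a charge of -0.32 e on C1 at the transition state of channel 4 and a charge of 0.34 e on C7. Channel 1 shows a charge of -0.05 e on C1 at the transition state of channel 1 and a charge of -0.02 e on C7. Channel 3 shows a charge of -0.07 e on C1 at the transition state of channel 3 and a charge of 0.03 e on C7.

On the energy of each step as a whole: in rising order of the reaction energy in electronic energy at B3LYP-D3/TZVP in the gas phase (between the molecules of the two sides, each as the data set optimised it on its own): channel 4, -11.2 kcal/mol; channel 3, -3.2 kcal/mol; channel 2, 3.4 kcal/mol; channel 1, 15.9 kcal/mol. Does the reaction energy go along with the barrier here?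

Among the four channels, in five of the six pairs that differ in both, the lower barrier in electronic energy at B3LYP-D3/TZVP in the gas phase goes with the lower reaction energy, in the other one with the higher.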